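Two bonds have to form and two have to break in `[CH2:1]=[S:7].C[C:10](=[O:9])[O:6][OH:8]>>[CH2:1]=[S:7]=[O:8].C[C:10]([OH:9])=[O:6]`: S7-O8 and H8-O9 form, while O8-H8 and O8-O6 break. As drawn, from left to right, this step is an oxidation of a thiocarbonyl compound at sulfur to a sulfine (a thiocarbonyl oxide) by a peracid.

What exactly has to happen in the peracid? O8 holds H8 and is joined to O6, and O6 is joined to C10. O9 is the carbonyl oxygen on C10. In the drawn product, O6-C10 has become the double bond and C10-O9 has dropped to a single bond, with the former H8 on O9. S7 carries O8 in the other product.

A sceptic asks next where these structures come from. The saddle point and the minima on both sides were optimised at B3LYP-D3(BJ)/def2-SVP, and every other level here is a single point on those geometries. So what has to be known? How high is the barrier at the geometry's own level, what does each other level give, and how large is each shift?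

What follows is electronic energy at B3LYP-D3(BJ)/def2-SVP in the gas phase wherever nothing else is named, with each barrier counted from the separated molecules. Begin with the level that found the geometries. For this step the calculation finds a 9.7 kcal/mol barrier at B3LYP-D3(BJ)/def2-SVP in the gas phase, in electronic energy, above the separated molecules. What does the next level say? The single point there comes to a 13.3 kcal/mol barrier at PBE0-D3(BJ)/def2-SVP//B3LYP-D3(BJ)/def2-SVP in the gas phase, in electronic energy, above the separated molecules. And the remaining level? Its single point comes to a 22.6 kcal/mol barrier at M06-2X/def2-TZVP//B3LYP-D3(BJ)/def2-SVP in the gas phase, in electronic energy, above the separated molecules.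

Now the two ends of the step, in the same order of levels. What separates the reactants from the products? The optimising level gives a -40.2 kcal/mol reaction energy at B3LYP-D3(BJ)/def2-SVP in the gas phase, in electronic energy, between the separate, relaxed molecules of the two sides. The next single point gives a -41.5 kcal/mol reaction energy at PBE0-D3(BJ)/def2-SVP//B3LYP-D3(BJ)/def2-SVP in the gas phase, in electronic energy, between the separate, relaxed molecules of the two sides. The remaining one gives a -53.1 kcal/mol reaction energy at M06-2X/def2-TZVP//B3LYP-D3(BJ)/def2-SVP in the gas phase, in electronic energy, between the separate, relaxed molecules of the two sides.

One question is still open: how large is each shift in the barrier? For the next level in the order, set against B3LYP-D3(BJ)/def2-SVP, PBE0-D3(BJ)/def2-SVP//B3LYP-D3(BJ)/def2-SVP raises the barrier, counted from the separated molecules, by 3.6 kcal/mol, both in electronic energy in the gas phase. For the remaining level, set against B3LYP-D3(BJ)/def2-SVP, M06-2X/def2-TZVP//B3LYP-D3(BJ)/def2-SVP raises the barrier, counted from the separated molecules, by 12.9 kcal/mol, both in electronic energy in the gas phase. M06-2X/def2-TZVP puts the barriers of this class too high, and here B3LYP-D3(BJ)/def2-SVP happens to be the better guide: in the gas phase it gives this step an electronic barrier of 9.7 kcal/mol above the separated molecules.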